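What exactly is "the barrier" of this step, when one saddle point can be quoted as so many different numbers?

Let us begin with the drawing, since everything follows from it: `CO/[CH:8]=[CH:9]/[CH:6]=[CH:7]/C.N#C[CH:1]=[CH2:5]>>CO[C@H:8]1[CH:9]=[CH:6][C@@H:7](C)[C@H:1](C#N)[CH2:5]1`. In the first molecule the chain runs C8, C9, C6, C7; C8 carries the methoxy group and C7 carries the methyl group. In the second molecule C1 carries the cyano group, and C5 is a bare methylene end. C7-C1 and C8-C5 form as new bonds. C6-C9 rises to a double bond, while C7-C6, C9-C8 and C1-C5 each drop to a single bond. The product is a six-membered ring.

The step drawn here, read from left to right, is a Diels-Alder reaction.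

The forecaster reasoned that the methoxy group and the cyano group would each lower the barrier. The forecaster expected a strongly exothermic step because two pi bonds would become two sigma bonds.

Now we need a convention: unless something else is named, an energy here is an electronic energy at ωB97M-V/def2-TZVP on geometries from B3LYP-D3(BJ)/def2-SVP in the gas phase, and a barrier is counted from the separated molecules. The calculation assigns this step a 19.5 kcal/mol barrier in electronic energy above the separated molecules at ωB97M-V/def2-TZVP//B3LYP-D3(BJ)/def2-SVP in the gas phase. The blind forecast of 16.0 kcal/mol for the barrier in electronic energy above the separated molecules at ωB97M-V/def2-TZVP//B3LYP-D3(BJ)/def2-SVP in the gas phase came out 3.5 kcal/mol too low.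

Let us walk through the kinds of energy, one at a time. Zero-point energy is the vibrational energy that a molecule keeps even at absolute zero. With that term included, the step has a 21.3 kcal/mol barrier in electronic energy with zero-point energy above the separated molecules at ωB97M-V/def2-TZVP//B3LYP-D3(BJ)/def2-SVP in the gas phase. Next in line stands a 20.4 kcal/mol barrier in enthalpy above the separated molecules at ωB97M-V/def2-TZVP//B3LYP-D3(BJ)/def2-SVP in the gas phase. The following kind brings a 34.5 kcal/mol barrier in free energy (harmonic, 1 atm) above the separated molecules at ωB97M-V/def2-TZVP//B3LYP-D3(BJ)/def2-SVP in the gas phase. A new treatment of the low modes gives a 34.8 kcal/mol barrier in free energy (low modes after Grimme, 1 atm) above the separated molecules at ωB97M-V/def2-TZVP//B3LYP-D3(BJ)/def2-SVP in the gas phase. A new standard state gives a 32.6 kcal/mol barrier in free energy (harmonic, 1 M) above the separated molecules at ωB97M-V/def2-TZVP//B3LYP-D3(BJ)/def2-SVP in the gas phase. With both of these changes the step has a 32.9 kcal/mol barrier in free energy (low modes after Grimme, 1 M) above the separated molecules at ωB97M-V/def2-TZVP//B3LYP-D3(BJ)/def2-SVP in the gas phase.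

Now keep the same geometries and vary the method. The barrier in electronic energy above the separated molecules in the gas phase, always with the saddle point and the minima on both sides as optimised at B3LYP-D3(BJ)/def2-SVP, comes to 13.4 kcal/mol at B3LYP-D3(BJ)/def2-SVP, 16.8 kcal/mol at B3LYP-D3(BJ)/def2-TZVP, 13.5 kcal/mol at PBE0-D3(BJ)/def2-TZVP, 17.1 kcal/mol at ωB97X-D/def2-SVP and 19.5 kcal/mol at ωB97M-V/def2-TZVP. Taken one at a time, in electronic energy in the gas phase, the change from B3LYP-D3(BJ)/def2-SVP to B3LYP-D3(BJ)/def2-TZVP//B3LYP-D3(BJ)/def2-SVP raises the barrier, counted from the separated molecules, by 3.4 kcal/mol. Likewise, in electronic energy in the gas phase, the change from B3LYP-D3(BJ)/def2-SVP to ωB97X-D/def2-SVP//B3LYP-D3(BJ)/def2-SVP raises the barrier, counted from the separated molecules, by 3.7 kcal/mol. For the third comparison, in electronic energy in the gas phase, the change from B3LYP-D3(BJ)/def2-SVP to PBE0-D3(BJ)/def2-TZVP//B3LYP-D3(BJ)/def2-SVP moves the barrier, counted from the separated molecules, by 0.1 kcal/mol, which counts as about the same.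

Solvent models come next, four of them. Going from the gas phase to a conductor-like polarizable continuum model of acetonitrile at B3LYP-D3(BJ)/def2-SVP, in electronic energy, moves the barrier, counted from the separated molecules, by 0.2 kcal/mol, which counts as about the same, and going from the gas phase to the SMD (solvation model based on density) continuum model of acetonitrile at B3LYP-D3(BJ)/def2-SVP, in electronic energy, moves the barrier, counted from the separated molecules, by 0.0 kcal/mol, which counts as about the same. Similarly, going from the gas phase to a conductor-like polarizable continuum model of toluene at B3LYP-D3(BJ)/def2-SVP, in electronic energy, moves the barrier, counted from the separated molecules, by 0.2 kcal/mol, which counts as about the same, and going from the gas phase to the SMD (solvation model based on density) continuum model of toluene at B3LYP-D3(BJ)/def2-SVP, in electronic energy, moves the barrier, counted from the separated molecules, by 0.5 kcal/mol, which counts as about the same.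

What remains is where the step leads. The calculation arrives at a reaction energy of -39.6 kcal/mol in electronic energy between the minima at the two ends of the path at ωB97M-V/def2-TZVP//B3LYP-D3(BJ)/def2-SVP in the gas phase. Beside it stands a reaction energy of -34.3 kcal/mol in electronic energy between the minima at the two ends of the path at B3LYP-D3(BJ)/def2-SVP in the gas phase. The third figure is a reaction energy of -43.2 kcal/mol in electronic energy between the separate, relaxed molecules of the two sides at ωB97M-V/def2-TZVP//B3LYP-D3(BJ)/def2-SVP in the gas phase. On that third figure, the blind forecast of -40.0 kcal/mol for the reaction energy in electronic energy between the separate, relaxed molecules of the two sides at ωB97M-V/def2-TZVP//B3LYP-D3(BJ)/def2-SVP in the gas phase came out 3.2 kcal/mol too high.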